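Propyne, `[CH:9]#[C:4]C`, carries a methyl group on C4 and one hydrogen on C9, the two carbons of its triple bond, while boron trichloride, `Cl[B:2](Cl)[Cl:3]`, carries three chlorines on B2, one of them labelled Cl3. The step as drawn is `C[C:4]#[CH:9].Cl[B:2](Cl)[Cl:3]>>C/[C:4](=[CH:9]/[B:2](Cl)Cl)[Cl:3]`. The step drawn here, read from left to right, is a haloboration of an alkyne, boron and the halogen adding to one side over four centres. Boron attaches at the terminal carbon: C9-B2 forms. The chlorine Cl3 passes from boron to the methyl-bearing carbon: B2-Cl3 breaks and C4-Cl3 forms. The triple bond of propyne stands as the double bond C9-C4 in the product, `C/[C:4]([Cl:3])=[CH:9]/[B:2](Cl)Cl`. There C9 bears its hydrogen and a boron with two chlorines, C4 bears the methyl group and Cl3, and Cl3 stands cis to B2 across the double bond. Barriers from the separated molecules, in electronic energy, in the gas phase, on geometries optimised at B3LYP-D3(BJ)/def2-SVP. From B3LYP-D3(BJ)/def2-SVP to ωB97M-V/def2-TZVP this step's barrier goes from 9.3 kcal/mol to 13.0 kcal/mol: by +3.7 kcal/mol. Eight of ten of the 87 steps of its class computed alike show a move between +3.1 kcal/mol and +5.2 kcal/mol, with a median of +4.5 kcal/mol: this step lies inside that span. Take what B3LYP-D3(BJ)/def2-SVP gives for the barrier of a next step computed alike, add the class's median, and the result estimates the ωB97M-V/def2-TZVP barrier within an allowance of 1.4 kcal/mol: in the class itself that held for eight of ten or more of the steps. If nothing is added, this step's barrier at B3LYP-D3(BJ)/def2-SVP is 3.7 kcal/mol off the one at ωB97M-V/def2-TZVP; the median puts the sum at 13.8 kcal/mol, a distance of 0.8 kcal/mol: within the allowance. The 87 steps counted include this step.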